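`O=[C:1]=[CH:2]Cl.COC(=O)[CH:7]=[O:4]>>COC(=O)[C@H:7]1[C@@H:2](Cl)[C:1](=O)[O:4]1`

`O=[C:1]=[CH:2]Cl.C[CH:7]=[O:4]>>C[C@@H:7]1[C@H:2](Cl)[C:1](=O)[O:4]1`

The two reactions shown share their class: either one, taken from left to right as drawn, is a [2+2] cycloaddition of a ketene with a carbonyl compound to a beta-lactone.

One group separates the two reactions: the methoxycarbonyl member has a methoxycarbonyl group on C7 where the methyl member has a methyl group. The left-hand side of both members holds the same ketene, in which C1 is double-bonded to its oxygen and to C2, and C2 bears chlorine and hydrogen. Its partner on that side is a carbonyl compound in which C7 is double-bonded to O4 and bears hydrogen and the group that varies. Each right-hand side holds a single molecule with a four-membered ring. The atoms of that ring run C1, C2, C7, O4 and back to C1. The right-hand side has two bonds that the left-hand side lacks: C2-C7 forms and C1-O4 forms. Two double bonds are gone: C2-C1 drops to a single bond, and C7-O4 drops to a single bond. The varied group sits on C7, an atom whose bonds change, on both sides of the reaction. On the left-hand side C7 is the carbonyl carbon; on the right-hand side it is the ring carbon between C2 and O4. The atom attached to C7 is the group's carbonyl carbon in the methoxycarbonyl member and the methyl carbon in the methyl member.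

Reactants and products keep the structures optimised at B3LYP-D3(BJ)/def2-SVP, at whichever level their energy is computed; the four reaction energies are electronic energies, computed for the gas phase; a reaction energy is, for both members, the difference between the separate, relaxed molecules of the two sides, left-hand side subtracted from right-hand side; lower means more negative or less positive, and a lower member is named only where the two differ by more than 1.0 kcal/mol.

The methoxycarbonyl member's reaction energy at M06-2X/def2-TZVP amounts to -39.0 kcal/mol, the methyl member's to -37.0 kcal/mol, so that the methoxycarbonyl member lies 2.0 kcal/mol lower.

At ωB97M-V/def2-TZVP the reaction energy of the methoxycarbonyl member is -40.4 kcal/mol and that of the methyl member -38.1 kcal/mol; the two differ by 2.3 kcal/mol, with the methoxycarbonyl member the lower.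

The difference, the methyl member's reaction energy less the methoxycarbonyl member's, is what a formal exchange would cost or give: the methyl member's reaction forwards together with the methoxycarbonyl member's backwards.

From M06-2X/def2-TZVP to ωB97M-V/def2-TZVP, -1.4 kcal/mol is the shift of the methoxycarbonyl member's reaction energy and -1.1 kcal/mol that of the methyl member's; the difference was +2.0 kcal/mol and becomes +2.3 kcal/mol: a change of 0.3 kcal/mol.

The count for this class covers 461 pairs built from 357 reactions: one reaction energy shifts by 1.6 kcal/mol and a pair's difference by 0.3 kcal/mol (median sizes); in eight pairs out of ten the difference changes by 0.5 kcal/mol at most; ranking is possible at M06-2X/def2-TZVP for 388 pairs: at ωB97M-V/def2-TZVP the ranking comes out the same in 384, opposite in none, too close to call in 4; that count includes this pair.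

For a pair of the class that was not counted, the difference at M06-2X/def2-TZVP serves as the estimate at ωB97M-V/def2-TZVP, to within 0.5 kcal/mol eight times out of ten; the lower member stays the lower in 384 of 388 pairs that can be ranked; one reaction energy alone shifts by 1.6 kcal/mol in the median, at least double the 0.3 kcal/mol of a difference; whether either level is right in itself, these counts do not say.

For this pair the rule is off by 0.3 kcal/mol, a miss within the 0.5 kcal/mol that covers eight pairs in ten; at M06-2X/def2-TZVP as at ωB97M-V/def2-TZVP, the lower reaction energy belongs to the methoxycarbonyl member.

How often such an estimate holds was counted on some computed cases of the class; for further cases it may hold less often.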